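I start where the forecaster started. The forecaster pictured two hydrogen atoms passing from one molecule to the other in a closed loop. It reasoned that no radicals or ions should be needed.

I check that against the drawing before going on. Partner A is `[H]/N=[CH:7]\[CH3:5]`, which bears H5, C5, C7 and H7, and partner B is `[CH2:3]=[CH:6]C`, which bears C3 and C6. The whole change is `[H]/N=[CH:7]\[CH3:5].C[CH:6]=[CH2:3]>>N=[C:7]=[CH2:5].C[CH2:6][CH3:3]`. H5 sits on the methyl carbon C5. H7 sits on the imine carbon C7. C5-H5 breaks and C7-H7 breaks. H5-C3 forms and H7-C6 forms. I count the loop: H5, C5, C7, H7, C6, C3. Six reacting atoms in a ring at the transition state.

Now the reasoning toward the barrier. The forecaster judged the hydrogen-giving molecule a poor source of hydrogen. It reasoned that C7 would have to become the linear middle atom of a cumulated chain, and that this reshaping would cost energy. It thought the two breaking bonds to hydrogen should be ordinary strong ones. The forecaster argued that the methyl group on C6 would help little. It reasoned that both hydrogens would have to be shared between carbon atoms with no lone pair to assist, so the barrier should be high.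

Then the look of the saddle point. The forecaster expected the step to cost energy overall, so the transition state should come late. It expected the breaking bonds to be well stretched and the forming bonds to be fairly short. For C7-H7 and H5-C3 it guessed one and the same length.

That is the forecast. I move to the computed structure, geometry before energy.

I take the breaking bond at the imine carbon. It starts with C7-H7 at 1.10 Å at the reactant end of the path, and the optimised saddle point has C7-H7 at 1.34 Å at the transition state. The forecast of 1.40 Å for C7-H7 came out 0.06 Å too long, which counts as a hit.

Next the new bond at the terminal alkene carbon. At the saddle point I find H5-C3 at 1.34 Å, on the way to H5-C3 at 1.10 Å at the product end of the path. On this length, the blind forecast of 1.40 Å for H5-C3 at the transition state came out 0.06 Å too long, which counts as a hit.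

The other two bonds complete the ring: H7-C6 at 1.36 Å and C5-H5 at 1.45 Å. The motion across the top is marked by a single imaginary frequency of 1615i cm-1.

Now the energy. One convention before any value: unless something else is named, an energy here is an electronic energy at B3LYP-D3(BJ)/def2-SVP in the gas phase, and a barrier is counted from the separated molecules. The climb splits into parts. Bending the hydrogen source takes 61.4 kcal/mol of electronic energy to distort partner A into its transition-state shape at B3LYP-D3(BJ)/def2-SVP in the gas phase. The alkene takes 17.6 kcal/mol of electronic energy to distort partner B into its transition-state shape at B3LYP-D3(BJ)/def2-SVP in the gas phase. Against these stands an electronic interaction energy of -25.9 kcal/mol between the two distorted partners at the transition state at B3LYP-D3(BJ)/def2-SVP in the gas phase. The calculation arrives at a barrier in electronic energy above the separated molecules at B3LYP-D3(BJ)/def2-SVP in the gas phase that comes to 53.2 kcal/mol. The blind forecast of 55.0 kcal/mol for the barrier in electronic energy above the separated molecules at B3LYP-D3(BJ)/def2-SVP in the gas phase came out 1.8 kcal/mol too high, which counts as a hit.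

What remains is where the saddle point lies on the path. I need bond orders for that, and the bond orders are of Wiberg's kind, in the IAO basis and the charges are IAO charges. Bond by bond, C7-H7 has covered 50% of the way to its product bond order at the transition state, and H5-C3 has covered 54% of the way to its product bond order. Over the whole ring, the four forming and breaking bonds have made 52% of their change in bond order on average. As to position, the blind forecast that the transition state would be late does not hold: the saddle point is central. With the geometries unchanged, a better level, ωB97M-V/def2-TZVP, gives this step a barrier of 62.5 kcal/mol.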